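I start with what sits on the reacting atoms. In `CC[C:6](C)=[N+:5]=[N-:4]` the diazo carbon C6 carries a methyl and an ethyl group. In `[CH:2]#[C:8]CCC(=O)OC` the alkyne end C2 carries a hydrogen, and C8 carries a methylene. I write out the whole step: `CC[C:6](C)=[N+:5]=[N-:4].COC(=O)CC[C:8]#[CH:2]>>CC[C@@:6]1(C)[N:5]=[N:4][C:8](CCC(=O)OC)=[CH:2]1`. Two bonds form, C6-C2 and N4-C8. A five-membered ring closes. C6-N5 drops to a single bond, and C2-C8 drops to a double bond.

Now the one change. In `[CH:2]#[C:8]CF` the methylene on C8 bears a fluorine. In the (methoxycarbonyl)methyl member that same methylene bears a further methylene and then the ester group. The change sits one carbon away from C8. The diazo partner is the same in both.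

What would one expect from these structures? The forecaster reasoned that two alkyl groups would make the diazo compound electron rich. It expected the alkyne's readiness to accept electrons to govern the barrier. It reasoned that any pull on the triple bond should lower that barrier. The forecaster expected the fluorine one carbon from C8 to pull hard through the bonds. It thought an ester two methylenes away from C8 would behave almost like an ordinary alkyl chain. The forecaster concluded that the fluoro member would have the lower barrier. It guessed a size for the gap as well.

What follows is electronic energy at ωB97M-V/def2-TZVP on geometries from B3LYP-D3(BJ)/def2-SVP in the gas phase, with each barrier counted from the separated molecules, wherever nothing else is named. The blind forecast that the fluoro member would have the lower barrier holds: the barrier in electronic energy above the separated molecules at ωB97M-V/def2-TZVP//B3LYP-D3(BJ)/def2-SVP in the gas phase for the (methoxycarbonyl)methyl member, 11.0 kcal/mol, is higher than that for the fluoro member, 7.7 kcal/mol. On the size, the blind forecast of 1.5 kcal/mol for the gap by which the fluoro member would lie below the other, both barriers taken in electronic energy above the separated molecules at ωB97M-V/def2-TZVP//B3LYP-D3(BJ)/def2-SVP in the gas phase, came out 1.8 kcal/mol too small, which counts as a hit. In the calculation, the barrier in electronic energy above the separated molecules at ωB97M-V/def2-TZVP//B3LYP-D3(BJ)/def2-SVP in the gas phase of the (methoxycarbonyl)methyl member lies 3.3 kcal/mol above that of the fluoro member.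

Now I turn to the two transition states. Bond orders are Wiberg bond orders in the IAO basis and charges are IAO charges, at B3LYP-D3(BJ)/def2-SVP. I ask how far C6-C2 and N4-C8 have come and what charge the four reacting atoms carry: the two members are about the same in the mean share of their change in bond order that the two forming bonds have made, the charge on C6, the charge on N4, the charge on C2 and the charge on C8, all at the transition state. As for the place on the path, the transition state is early in both members.

How evenly do the two forming bonds change? The optimised structures have a synchronicity of 0.78 at the transition state of the fluoro member, beside a synchronicity of 0.83 at the transition state of the (methoxycarbonyl)methyl member.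

Then I go to the end of the step. The ring is `CC[C@]1(C)C=C(CCC(=O)OC)N=N1`, with `CC[C@@]1(C)C=C(CF)N=N1` as its fluoro counterpart. The reaction energy in electronic energy between the separate, relaxed molecules of the two sides at ωB97M-V/def2-TZVP//B3LYP-D3(BJ)/def2-SVP in the gas phase for the (methoxycarbonyl)methyl member, -60.4 kcal/mol, is higher than that for the fluoro member, -62.6 kcal/mol.

One comparison remains. The barrier in electronic energy above the separated molecules at B3LYP-D3(BJ)/def2-SVP in the gas phase for the (methoxycarbonyl)methyl member, 6.6 kcal/mol, is higher than that for the fluoro member, 4.7 kcal/mol.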